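`c1ccc([C:9]2=[C:7](c3ncco3)[CH2:5][C:1](=[O:6])[CH2:3]2)cc1>>[O+:6]#[C-:1].c1ccc([C:9](=[CH2:3])[C:7](c2ncco2)=[CH2:5])cc1`

`FC(F)(F)[C:7]1=[C:9](c2ccccc2)[CH2:3][C:1](=[O:6])[CH2:5]1>>[O+:6]#[C-:1].FC(F)(F)[C:7]([C:9](c1ccccc1)=[CH2:3])=[CH2:5]`

The pair shown is made of two reactions of a single class: each time, from left to right as drawn, a cheletropic loss of carbon monoxide from a cyclic ketone to a diene.

Same in the oxazol-2-yl member and the trifluoromethyl member: the left-hand side is one molecule, a five-membered carbocyclic ketone with a phenyl ring on one alkene carbon, and the right-hand side is two molecules, carbon monoxide and an open-chain diene. Labels, good for both members: on the left, C1 carries O6 as a carbonyl and is bonded to the methylene carbons C3 and C5; C3 is attached to C9, which bears the phenyl ring, and C5 is attached to C7; C9 and C7 share the ring double bond. C3-C1 breaks and C5-C1 breaks, so the ring is gone and C1 and O6 stand alone as carbon monoxide. C1-O6 is drawn double on the left and triple on the right. C3-C9 rises to a double bond, C7-C5 rises to a double bond, and C9-C7 drops to a single bond. The diene has C3 and C5 as its methylene ends.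

The one changed group sits on C7: an oxazol-2-yl ring in the oxazol-2-yl member, bonded through the carbon between its oxygen and nitrogen, and a trifluoromethyl group in the trifluoromethyl member. On both sides of each reaction the group is directly on an atom whose bonds change. On the left it is on the ring alkene carbon next to C5, two bonds from C1. On the right it is on an inner diene carbon, next to the methylene end C5.

Both reaction energies are defined alike: the difference between the separate, relaxed molecules of the two sides, with the left-hand side subtracted; the same structures, those optimised at B3LYP-D3(BJ)/def2-SVP, are used at both levels; what is compared throughout is the electronic reaction energy in the gas phase; reaction energies are ranked with their signs, the more negative being the lower, and not ranked at 1.0 kcal/mol or less apart.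

At B3LYP/def2-SVP the reaction energy of the oxazol-2-yl member is 30.9 kcal/mol and that of the trifluoromethyl member 29.4 kcal/mol, so that the trifluoromethyl member lies 1.5 kcal/mol lower.

Taken at B3LYP-D3(BJ)/def2-SVP, the reaction energy is 33.6 kcal/mol in the oxazol-2-yl member's case and 32.4 kcal/mol in the trifluoromethyl member's; the two differ by 1.2 kcal/mol, with the trifluoromethyl member the lower.

Subtracting the oxazol-2-yl member's reaction energy from the trifluoromethyl member's gives the energy of a formal exchange: the trifluoromethyl member's reaction forwards, the oxazol-2-yl member's backwards.

The oxazol-2-yl member's reaction energy shifts by +2.7 kcal/mol between B3LYP/def2-SVP and B3LYP-D3(BJ)/def2-SVP; the trifluoromethyl member's shifts by +3.0 kcal/mol; the difference was -1.5 kcal/mol and becomes -1.2 kcal/mol: a change of 0.3 kcal/mol.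

The count for this class covers 320 pairs built from 264 reactions: 0.2 kcal/mol is the median size of a difference's change, 3.9 kcal/mol that of a reaction energy's shift; in eight pairs out of ten the change is 0.4 kcal/mol or less; a lower member is named at B3LYP/def2-SVP in 192 pairs; at B3LYP-D3(BJ)/def2-SVP that member stays lower in 178, gives way in none, and the call is too close in 14; this pair was itself counted for the class.

In the case of one more pair from this class, the difference at B3LYP-D3(BJ)/def2-SVP can be put equal to the one at B3LYP/def2-SVP, a rule that is off by 0.4 kcal/mol or less eight times out of ten; the ranking is kept in 178 of 192 ranked pairs; single reaction energies are shifted at least twice as much, 3.9 kcal/mol against 0.2 kcal/mol in the median; agreement between the two settings is counted; the accuracy of either level is a separate matter.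

The rule, applied to this pair, misses by 0.3 kcal/mol, within the 0.4 kcal/mol allowed; and the trifluoromethyl member keeps the lower reaction energy from B3LYP/def2-SVP to B3LYP-D3(BJ)/def2-SVP.

How often such an estimate holds was counted on some computed cases of the class; for further cases it may hold less often.

With the geometries unchanged, a better level, ωB97M-V/def2-TZVP, gives reaction energies of +26.7 kcal/mol for the oxazol-2-yl member and +25.9 kcal/mol for the trifluoromethyl member.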